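Start with the drawing, and take the hydrogen member to begin with: `[CH2:2]=[CH2:5].C1CCC([C:7](=[O:6])[O:4][OH:3])C1>>[CH2:2]1[CH2:5][O:3]1.C1CCC([C:7]([OH:6])=[O:4])C1`. On one side you have `[CH2:2]=[CH2:5]`, where C2 and C5 carry only hydrogens. On the other you have `[O:6]=[C:7]([O:4][OH:3])C1CCCC1`, a peracid with a five-membered ring on C7, and C7 bears O6 and the chain of O4, O3 and H3. What has to happen? C2-O3 and C5-O3 form, O3-O4 breaks, O3-H3 breaks and H3-O6 forms.

Now the one change. The methyl member takes `[CH2:2]=[CH:5]C` as its partner. The methyl group stands on C5, directly on one of the two carbons that forms a new bond to O3. The peracid stays as it was.

What would you guess from the structures alone? The forecaster reasoned that the peracid oxygen is the electrophile and the alkene the nucleophile. It reasoned that a methyl group on C5 should make the alkene the better nucleophile. It expected the transition state to be stabilized relative to the separated reactants. The forecaster judged that this electronic effect should dominate. It expected the methyl member to have the lower barrier, and it guessed a size for the gap.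

Energies are given in electronic energy at ωB97M-V/def2-TZVP//B3LYP-D3(BJ)/def2-SVP in the gas phase and a barrier is counted from the separated molecules, unless something else is named. The blind forecast that the methyl member would have the lower barrier holds: the barrier in electronic energy above the separated molecules at ωB97M-V/def2-TZVP//B3LYP-D3(BJ)/def2-SVP in the gas phase for the hydrogen member, 26.8 kcal/mol, is higher than that for the methyl member, 24.4 kcal/mol. And the size of the gap? The blind forecast of 2.5 kcal/mol for the gap by which the methyl member would lie below the other, both barriers taken in electronic energy above the separated molecules at ωB97M-V/def2-TZVP//B3LYP-D3(BJ)/def2-SVP in the gas phase, came out 0.1 kcal/mol too large, which counts as a hit. Going from the hydrogen member to the methyl member, the barrier in electronic energy above the separated molecules at ωB97M-V/def2-TZVP//B3LYP-D3(BJ)/def2-SVP in the gas phase of the methyl member lies 2.4 kcal/mol below that of the hydrogen member.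

Now look at the two transition states. Bond orders are Wiberg bond orders in the IAO basis, at B3LYP-D3(BJ)/def2-SVP. The optimised saddle point of the hydrogen member shows 2.02 Å for C2-O3 and 2.04 Å for C5-O3 and 1.57 Å for H3-O6 and 1.02 Å for O3-H3 and 1.86 Å for O3-O4 at the transition state of the hydrogen member. That of the methyl member shows 2.06 Å for C2-O3 and 2.06 Å for C5-O3 and 1.59 Å for H3-O6 and 1.02 Å for O3-H3 and 1.85 Å for O3-O4 at the transition state of the methyl member.

Which bonds does a group on C5 send you to? C2-O3 and C5-O3, the two that close the ring at O3. C2-O3 and C5-O3 are about equally far along at the transition state of the hydrogen member. At the transition state of the methyl member, C2-O3 and C5-O3 are about equally far along. Set side by side, C2-O3 at the transition state of the methyl member, 2.06 Å, is longer than that bond at the transition state of the hydrogen member, 2.02 Å. And the remaining distances? The two members are about the same in the C5-O3 distance, the H3-O6 distance, the O3-H3 distance, the O3-O4 distance, the mean share of their change in bond order that the several forming and breaking bonds have made and the synchronicity, all at the transition state.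

Next, inside each member, put O3-O4 beside the two bonds to H3. At the transition state of the hydrogen member, O3-O4 is further along than H3-O6, and O3-O4 is further along than O3-H3 at the transition state of the hydrogen member. At the transition state of the methyl member, H3-O6 is less advanced than O3-O4, and O3-O4 is further along than O3-H3 at the transition state of the methyl member.

Where on the path does the saddle point sit? The transition state is early in both members.

Where does the step end? The reaction energy in electronic energy between the separate, relaxed molecules of the two sides at ωB97M-V/def2-TZVP//B3LYP-D3(BJ)/def2-SVP in the gas phase for the methyl member, -49.3 kcal/mol, is lower than that for the hydrogen member, -47.4 kcal/mol.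

One more pair of barriers to set beside the gap you have seen: the barrier in electronic energy above the separated molecules at B3LYP-D3(BJ)/def2-SVP in the gas phase for the hydrogen member, 16.0 kcal/mol, is higher than that for the methyl member, 13.2 kcal/mol.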